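`N[c:4]1[o:9][n:1][c:7]([CH3:8])[cH:3]1`

Both members share one skeleton, a five-membered ring in which N1 is bonded to O9 and to C7, C7 carries the methyl carbon C8, and C3 lies between C7 and C4. The amino member is `[CH3:8][c:7]1[cH:3][c:4](N)[o:9][n:1]1` and the hydrogen member is `[CH3:8][c:7]1[cH:3][cH:4][o:9][n:1]1`. The group that varies stands on C4. C4 is bonded to O9, one atom of a bond that breaks, and it takes part in none of the three bonds that form or break as drawn.

Set beside the product, written for the amino member as `N[c:4]1[o:9][n:1][c:7]([CH3:8])[cH:3]1>>N[C:4](=[O:9])[CH:3]=[C:7]=[N:1][CH3:8]`, the reactant shows what must change. C8-N1 forms, C8-C7 breaks and N1-O9 breaks. The ring is open in the product, where O9 is the oxygen of a carbonyl group on C4 and the methyl group sits on N1. With the amino group that carbonyl belongs to an amide, with hydrogen to an aldehyde.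

The forecaster reasoned that the group on C4 would act through the electrons of the ring and of the growing carbonyl group. It reasoned that O9 would take on carbonyl character and negative charge at the saddle point. The lone pair of the amino group was expected to push electron density toward O9, and that push should weaken the bond from O9 to the ring nitrogen in the reactant. The forecaster thought that the amide carbonyl would be stabilised by its neighbouring nitrogen, whereas the aldehyde should have nothing of the kind. The saddle point was expected to inherit a share of that stabilisation. The forecaster assumed that the methyl shift would be alike in both members, so the difference in barrier should come from the amino group alone.

On conventions, energies are given in electronic energy at ωB97X-D3/def2-TZVP in the gas phase, unless something else is named, and a barrier is counted from the reactant as the data set optimised it. The energies at ωB97X-D3/def2-TZVP are those of the data set of Grambow, Pattanaik and Green; the set checked for each saddle point that the motion of the imaginary mode fits the bonds that change and reports no path followed down from any of them; bond orders, charges and any energy named at B3LYP-D3(BJ)/def2-SVP are ours, on the data set's geometries. For the pair the calculation gives that the barrier in electronic energy at ωB97X-D3/def2-TZVP in the gas phase (above the reactant as the data set optimised it) of the amino member lies 10.3 kcal/mol below that of the hydrogen member. On which member: the blind forecast that the amino member would have the lower barrier holds: the barrier in electronic energy at ωB97X-D3/def2-TZVP in the gas phase (above the reactant as the data set optimised it) for the amino member, 51.6 kcal/mol, is lower than that for the hydrogen member, 61.9 kcal/mol. On the size of the gap: the blind forecast of 4.0 kcal/mol for the gap by which the amino member would lie below the other, both barriers taken in electronic energy at ωB97X-D3/def2-TZVP in the gas phase (above the reactant as the data set optimised it), came out 6.3 kcal/mol too small.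

The next thing to compare is the two sides of each step, where the calculation gives that the reaction energy in electronic energy at ωB97X-D3/def2-TZVP in the gas phase (between the two sides as the data set optimised them) for the amino member, -6.7 kcal/mol, is lower than that for the hydrogen member, 6.5 kcal/mol.

Now the saddle points. For what follows, bond orders are Wiberg bond orders in the IAO basis, at B3LYP-D3(BJ)/def2-SVP on the data set's geometries. The calculation finds that the transition state is central in both members. The varied group stands next to O9. The bond to ask about is N1-O9, and at the transition state of the amino member, N1-O9 is further along than C8-N1, while at the transition state of the amino member, N1-O9 is further along than C8-C7. In the other case N1-O9 is further along than C8-N1 at the transition state of the hydrogen member, and at the transition state of the hydrogen member, N1-O9 is further along than C8-C7. Across the pair, the two members are about the same in the C8-N1 distance, the C8-C7 distance, the share of its change in bond order that C8-N1 has made, the share of its change in bond order that C8-C7 has made and the share of its change in bond order that N1-O9 has made, all at the transition state. The saddle point with the amino group shows C8-N1 at 1.94 Å and C8-C7 at 1.59 Å and N1-O9 at 2.63 Å at the transition state of the amino member. Its counterpart with hydrogen shows C8-N1 at 1.93 Å and C8-C7 at 1.61 Å and N1-O9 at 2.72 Å at the transition state of the hydrogen member. And the N1-O9 distance beside the barrier?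

In this pair the lower barrier in electronic energy at ωB97X-D3/def2-TZVP in the gas phase goes with the shorter N1-O9 distance at the transition state.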